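Start with what is drawn, before any calculation, and look at which groups sit where: `Fc1ccc([C:3](=[O:5])/[CH:7]=[CH:4]\[O:6][SiH3:1])cc1>>Fc1ccc(/[C:3]([O:5][SiH3:1])=[CH:7]/[CH:4]=[O:6])cc1`. What do you see on the left? The silyl group sits on O6, and O6 is bonded to C4, a carbon that carries one hydrogen. C4 is joined by a double bond to C7, and C7 is joined to C3. C3 carries the doubly bonded O5 and a fluorinated benzene ring. And on the right? The silyl group now sits on O5, and O6 is a carbonyl oxygen on C4.

Which bonds must change? O5-Si1 forms and O6-Si1 breaks in the same step. In the drawing, C4-O6 rises to a double bond and C3-C7 rises to a double bond, while O5-C3 drops to a single bond and C7-C4 drops to a single bond.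

As drawn, from left to right, this step is a 1,5-shift of a silyl group between the two oxygens of a silyl enol ether of a 1,3-dicarbonyl compound.

The saddle point and the minima on both sides were optimised at B3LYP-D3(BJ)/def2-SVP in gas phase, and every other level here is a single point on those geometries. Two questions are open. How high is the barrier for this silyl group to pass from O6 to O5? And how far does that number differ from level to level?

Now you need the convention: energies are given in electronic energy at B3LYP-D3(BJ)/def2-SVP in the gas phase, unless something else is named, and a barrier is counted from the reactant at its lowest located minimum.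

The geometry's own level comes to a barrier of 5.4 kcal/mol in electronic energy above the reactant at its lowest located minimum at B3LYP-D3(BJ)/def2-SVP in the gas phase. What do the single points give? Begin with one basis set, which gives a barrier of 5.0 kcal/mol in electronic energy above the reactant at its lowest located minimum at B3LYP/6-31G(d)//B3LYP-D3(BJ)/def2-SVP in the gas phase. Exchange that basis set and you read a barrier of 5.8 kcal/mol in electronic energy above the reactant at its lowest located minimum at B3LYP/def2-SVP//B3LYP-D3(BJ)/def2-SVP in the gas phase. The next entry in your notes is a barrier of 5.8 kcal/mol in electronic energy above the reactant at its lowest located minimum at B3LYP-D3(BJ)/def2-TZVP//B3LYP-D3(BJ)/def2-SVP in the gas phase. Your final entry, from another functional on that same basis set, is a barrier of 4.3 kcal/mol in electronic energy above the reactant at its lowest located minimum at PBE0-D3(BJ)/def2-TZVP//B3LYP-D3(BJ)/def2-SVP in the gas phase.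

What about the two ends of the step? The geometry's own level has a 1.0 kcal/mol reaction energy in electronic energy between the reactant and the product, each at its lowest located minimum at B3LYP-D3(BJ)/def2-SVP in the gas phase. The first two single points give a 1.4 kcal/mol reaction energy in electronic energy between the reactant and the product, each at its lowest located minimum at B3LYP/6-31G(d)//B3LYP-D3(BJ)/def2-SVP in the gas phase and a 1.7 kcal/mol reaction energy in electronic energy between the reactant and the product, each at its lowest located minimum at B3LYP/def2-SVP//B3LYP-D3(BJ)/def2-SVP in the gas phase. The remaining two give a 0.9 kcal/mol reaction energy in electronic energy between the reactant and the product, each at its lowest located minimum at B3LYP-D3(BJ)/def2-TZVP//B3LYP-D3(BJ)/def2-SVP in the gas phase and a 0.9 kcal/mol reaction energy in electronic energy between the reactant and the product, each at its lowest located minimum at PBE0-D3(BJ)/def2-TZVP//B3LYP-D3(BJ)/def2-SVP in the gas phase.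

Go back to the barriers now, in the same order, and take each level against the geometry's own. For the first single point, set against B3LYP-D3(BJ)/def2-SVP, B3LYP/6-31G(d)//B3LYP-D3(BJ)/def2-SVP moves the barrier, counted from the reactant at its lowest located minimum, by 0.4 kcal/mol, which counts as about the same, both in electronic energy in the gas phase. For the second, set against B3LYP-D3(BJ)/def2-SVP, B3LYP/def2-SVP//B3LYP-D3(BJ)/def2-SVP moves the barrier, counted from the reactant at its lowest located minimum, by 0.4 kcal/mol, which counts as about the same, both in electronic energy in the gas phase. Turn to the third, and set against B3LYP-D3(BJ)/def2-SVP, B3LYP-D3(BJ)/def2-TZVP//B3LYP-D3(BJ)/def2-SVP moves the barrier, counted from the reactant at its lowest located minimum, by 0.4 kcal/mol, which counts as about the same, both in electronic energy in the gas phase. For the fourth, set against B3LYP-D3(BJ)/def2-SVP, PBE0-D3(BJ)/def2-TZVP//B3LYP-D3(BJ)/def2-SVP lowers the barrier, counted from the reactant at its lowest located minimum, by 1.1 kcal/mol, both in electronic energy in the gas phase.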